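I start with the drawing: `CC/[CH:6]=[N+:7](/C)[O-:3].COC[CH:5]=[CH2:2]>>CC[C@H:6]1[N:7](C)[O:3][C@H:5](COC)[CH2:2]1`. C6 carries an ethyl group and a hydrogen, and it is double-bonded to N7. N7 carries a methyl group and a formal plus charge. O3 is bonded to N7 and carries a formal minus charge. In the other molecule, C2 is a methylene end and C5 bears the methoxymethyl group. As drawn, from left to right, this step is a 1,3-dipolar cycloaddition of a nitrone to an alkene. C6-C2 forms. O3-C5 forms. C2-C5 drops to a single bond. C6-N7 drops to a single bond. At the transition state the reacting atoms form a ring of five atoms, and the shape is endo, with methoxymethyl as the reference group.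

How high is that saddle point? And which number do I mean when I say the barrier? I will take one kind of energy at a time. I fix my starting point now. What follows is electronic energy at ωB97M-V/def2-TZVP on geometries from B3LYP-D3(BJ)/def2-SVP in the gas phase, with each barrier counted from the separated molecules, wherever nothing else is named. For this saddle point the calculation gives a 14.9 kcal/mol barrier above the separated molecules, in electronic energy at ωB97M-V/def2-TZVP//B3LYP-D3(BJ)/def2-SVP in the gas phase.

Next I put in zero-point energy. That step brings me to a 16.5 kcal/mol barrier above the separated molecules, in electronic energy with zero-point energy at ωB97M-V/def2-TZVP//B3LYP-D3(BJ)/def2-SVP in the gas phase.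

The enthalpy of activation is the heat content of the saddle point minus that of the separated molecules, with zero-point and thermal energy included on both sides. I write down a 15.9 kcal/mol barrier above the separated molecules, in enthalpy at ωB97M-V/def2-TZVP//B3LYP-D3(BJ)/def2-SVP in the gas phase. The barrier, counted from the separated molecules, moves by 1.0 kcal/mol when enthalpy takes the place of electronic energy at B3LYP-D3(BJ)/def2-SVP in the gas phase: the two values count as about the same.

Now free energy. I take the harmonic treatment to begin with. That treatment yields a 29.1 kcal/mol barrier above the separated molecules, in free energy (harmonic, 1 atm) at ωB97M-V/def2-TZVP//B3LYP-D3(BJ)/def2-SVP in the gas phase. Then I change the treatment of the low modes. The calculation now arrives at a 29.8 kcal/mol barrier above the separated molecules, in free energy (low modes after Grimme, 1 atm) at ωB97M-V/def2-TZVP//B3LYP-D3(BJ)/def2-SVP in the gas phase.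

The standard state is the last thing I change. I go back to the harmonic modes and make the switch. Now I have a 27.2 kcal/mol barrier above the separated molecules, in free energy (harmonic, 1 M) at ωB97M-V/def2-TZVP//B3LYP-D3(BJ)/def2-SVP in the gas phase. I bring the Grimme treatment back in. That leaves me with a 27.9 kcal/mol barrier above the separated molecules, in free energy (low modes after Grimme, 1 M) at ωB97M-V/def2-TZVP//B3LYP-D3(BJ)/def2-SVP in the gas phase.

Where does the step end up? The step has a -24.3 kcal/mol reaction energy between the minima at the two ends of the path, in electronic energy at B3LYP-D3(BJ)/def2-SVP in the gas phase. The step shows a -28.9 kcal/mol reaction energy between the minima at the two ends of the path, in electronic energy at ωB97M-V/def2-TZVP//B3LYP-D3(BJ)/def2-SVP in the gas phase.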